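`C[C@@H:7]1[C:5](=[O:1])[CH2:9][CH:3]=[C:6]1c1ccccc1F`

On the board we have a five-membered cyclic ketone. C5 carries the carbonyl oxygen O1. On one side of C5 sits C7, which bears a methyl group, and on the other side sits C9, a plain methylene. C7 is bonded to C6, which bears the fluorophenyl group, and C6 shares the ring double bond with C3, which closes back to C9. Let us write the whole step out: `C[C@@H:7]1[C:5](=[O:1])[CH2:9][CH:3]=[C:6]1c1ccccc1F>>C/[CH:7]=[C:6](/c1ccccc1F)[CH:3]=[CH2:9].[C-:5]#[O+:1]`. As drawn, from left to right, this step is a cheletropic loss of carbon monoxide from a cyclic ketone to a diene.

What has to change? C7-C5 breaks and C9-C5 breaks, and C5 leaves with O1 as carbon monoxide. C7-C6 rises to a double bond. C3-C9 rises to a double bond. C6-C3 drops to a single bond.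

Let us hear the blind forecast before any number goes up. The forecaster reasoned that the two bonds to C5 would have to stretch substantially before the diene and the carbon monoxide develop. It expected the methyl group and the fluorophenyl group to help the incipient diene, with the aryl group spreading the developing pi density at C6 and C7. The forecaster argued that two carbon-carbon sigma bonds and a carbonyl double bond would be traded for a new pi bond in a conjugated diene and the triple bond of free carbon monoxide. It expected that trade to cost energy, and it expected the conjugation with the aryl group and the methyl substitution to reduce the cost.

Now we fix our convention: what follows is electronic energy at ωB97M-V/def2-TZVP on geometries from B3LYP-D3(BJ)/def2-SVP in the gas phase wherever nothing else is named, with each barrier counted from the reactant at its lowest located minimum. The calculation places this step at a 59.8 kcal/mol barrier in electronic energy above the reactant at its lowest located minimum at ωB97M-V/def2-TZVP//B3LYP-D3(BJ)/def2-SVP in the gas phase. On the height of the climb, the blind forecast of 49.0 kcal/mol for the barrier in electronic energy above the reactant at its lowest located minimum at ωB97M-V/def2-TZVP//B3LYP-D3(BJ)/def2-SVP in the gas phase came out 10.8 kcal/mol too low.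

Let us walk along the kinds of energy for this same saddle point. First on the board comes a 57.0 kcal/mol barrier in electronic energy with zero-point energy above the reactant at its lowest located minimum at ωB97M-V/def2-TZVP//B3LYP-D3(BJ)/def2-SVP in the gas phase. Beside it we write a 57.6 kcal/mol barrier in enthalpy above the reactant at its lowest located minimum at ωB97M-V/def2-TZVP//B3LYP-D3(BJ)/def2-SVP in the gas phase. Then stands a 56.3 kcal/mol barrier in free energy (harmonic, 1 atm) above the reactant at its lowest located minimum at ωB97M-V/def2-TZVP//B3LYP-D3(BJ)/def2-SVP in the gas phase. With the treatment of the low modes in view, we have a 56.4 kcal/mol barrier in free energy (low modes after Grimme, 1 atm) above the reactant at its lowest located minimum at ωB97M-V/def2-TZVP//B3LYP-D3(BJ)/def2-SVP in the gas phase.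

The standard state of a free energy names the reference at which each species is taken, for a dissolved species a fixed concentration. On that footing we find a 56.3 kcal/mol barrier in free energy (harmonic, 1 M) above the reactant at its lowest located minimum at ωB97M-V/def2-TZVP//B3LYP-D3(BJ)/def2-SVP in the gas phase. Its partner on the board is a 56.4 kcal/mol barrier in free energy (low modes after Grimme, 1 M) above the reactant at its lowest located minimum at ωB97M-V/def2-TZVP//B3LYP-D3(BJ)/def2-SVP in the gas phase.

Where does the count begin? The minimum at the reactant end of the path is a starting point of its own, and from there we have a 59.8 kcal/mol barrier in electronic energy above the minimum at the reactant end of the path at ωB97M-V/def2-TZVP//B3LYP-D3(BJ)/def2-SVP in the gas phase.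

Now to where the step leads. The path ends at a reaction energy in electronic energy between the minima at the two ends of the path at ωB97M-V/def2-TZVP//B3LYP-D3(BJ)/def2-SVP in the gas phase that comes to 26.3 kcal/mol. Beside it stands a reaction energy in electronic energy between the minima at the two ends of the path at B3LYP-D3(BJ)/def2-SVP in the gas phase that comes to 30.4 kcal/mol. We also have a reaction energy in electronic energy between the separate, relaxed molecules of the two sides at ωB97M-V/def2-TZVP//B3LYP-D3(BJ)/def2-SVP in the gas phase that comes to 27.3 kcal/mol. The blind forecast of 9.0 kcal/mol for the reaction energy in electronic energy between the separate, relaxed molecules of the two sides at ωB97M-V/def2-TZVP//B3LYP-D3(BJ)/def2-SVP in the gas phase came out 18.3 kcal/mol too low.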